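`CC(C)C[N+:6]([C-:2](C)[CH:7]=[CH2:1])=[CH2:5]`

The bond we have to make is C5-C1, and no bond has to break outright in the step we draw as `CC(C)C[N+:6]([C-:2](C)[CH:7]=[CH2:1])=[CH2:5]>>CC(C)C[N:6]1[C:2](C)=[CH:7][CH2:1][CH2:5]1`. The step drawn here, read from left to right, is a 1,5-electrocyclisation of a C-vinyl azomethine ylide. Let us go round the chain on the board. N6-C5 drops to a single bond, C7-C1 drops to a single bond, and C2-C7 rises to a double bond, so the open chain of atoms from C5 through N6, C2 and C7 to C1 closes on itself. The product is a five-membered ring.

Now the groups. A methyl group stands on C2 and an isobutyl group on N6, while C5 and C1 are both methylene ends with two hydrogens each. The drawing puts the formal plus on N6 and the formal minus on C2, which both stay out of the new bond. That leaves us with some open questions. What charge do the two ends of the new bond carry, and how does it look at the saddle point? How long is the new bond there, and how far has it come? Where does the transition state lie on the path, how high is it, and where does the step end?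

We take the charges to begin with, and a word on conventions comes with them: bond orders are Wiberg bond orders in the IAO basis and charges are IAO charges, at B3LYP-D3(BJ)/def2-SVP. In the calculation we meet C5 with a charge of -0.35 e at the reactant end of the path, next to C1 with a charge of -0.36 e. Those two atoms then show C5 with a charge of -0.28 e at the transition state and C1 with a charge of -0.34 e.

So what does the geometry look like at the top? The optimised saddle point has C5-C1 measuring 2.48 Å and a single imaginary frequency of 379i cm-1. At the far end of the path we find C5-C1 measuring 1.54 Å at the product end of the path.

How far has the new bond come in electronic terms? The transition state carries a bond order of 0.41 for C5-C1 at the transition state. C5-C1 stands at 28% of its change in bond order. And what of the three bonds that the drawing rewrites? Around the ring the saddle point has a bond order of 1.45 for C2-C7, a bond order of 1.29 for N6-C5 and a bond order of 1.48 for C7-C1.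

Where does that place the structure on the path? The transition state is early, and along the path the bonds change in one stage.

Now for the energies: the level is PBE0-D3(BJ)/def2-SVP//B3LYP-D3(BJ)/def2-SVP in the gas phase, the energies are given in electronic energy and a barrier is counted from the reactant at its lowest located minimum, unless something else is named. The ring closure costs an 11.9 kcal/mol barrier in electronic energy above the reactant at its lowest located minimum at PBE0-D3(BJ)/def2-SVP//B3LYP-D3(BJ)/def2-SVP in the gas phase. The step ends with a reaction energy that comes to -44.2 kcal/mol in electronic energy between the reactant and the product, each at its lowest located minimum at PBE0-D3(BJ)/def2-SVP//B3LYP-D3(BJ)/def2-SVP in the gas phase.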